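Notes to self on a ring opening with two outcomes. Both paths start from the same structure, the four-membered ring ketone `CO[C@H:6]1[CH:8]=[C:9](Cl)[C:5]1=O`. They differ in the alkene they leave behind. One ends at `CO/[CH:6]=[CH:8]/[C:9](Cl)=[C:5]=O` and I call it the E-alkene path, as the calculation does. The other ends at `CO/[CH:6]=[CH:8]\[C:9](Cl)=[C:5]=O`, the Z-alkene path.

Reading the reactant atom by atom: C5 carries the carbonyl oxygen, C6 the methoxy group and a hydrogen, C8 a hydrogen, C9 the chlorine. The list of changing bonds is identical for the two paths, and no bond forms as drawn. C5-C6 breaks, and the ring opens. For all talk of bond change in these notes, bond orders are Wiberg bond orders in the IAO basis, at B3LYP-D3(BJ)/def2-SVP. C5-C9 rises to a double bond. C8-C6 rises to a double bond. C9-C8 drops to a single bond. In both products the chain runs from C6 through C8 and C9 to C5, and C5 ends up doubly bonded to both C9 and its oxygen. The methoxy group stays on C6 and the chlorine stays on C9. What separates the paths is the arrangement across the C8-C6 double bond of the product.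

Several things stay open, and I want them written as questions before any number goes down. How far has C5-C6 stretched at each transition state? How high is each barrier above the shared reactant? Do the two products differ in energy?

Take the E-alkene path. The bond to watch is the ring bond being broken, and the optimised saddle point has C5-C6 measuring 2.12 Å at the E-alkene transition state. Now the Z-alkene path: its optimised saddle point has C5-C6 measuring 2.17 Å at the Z-alkene transition state.

Heights next. The level is ωB97M-V/def2-TZVP//B3LYP-D3(BJ)/def2-SVP in the gas phase and the energies are given in electronic energy, unless something else is named; a barrier is counted from the reactant at its lowest located minimum. Setting the two paths side by side, from the E-alkene path to the Z-alkene path the barrier in electronic energy above the reactant at its lowest located minimum at ωB97M-V/def2-TZVP//B3LYP-D3(BJ)/def2-SVP in the gas phase goes up by 11.4 kcal/mol, from 27.2 kcal/mol to 38.6 kcal/mol. As the verdict on these two computed routes, the E-alkene path is favoured over the Z-alkene path, of the paths computed.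

What differs between the two transition states? Back to the ring bond: C5-C6 at the E-alkene transition state, 2.12 Å, is shorter than that bond at the Z-alkene transition state, 2.17 Å. Where does each saddle point sit along its path? The transition state is central in both paths.

Now the product side. Do the two alkenes sit apart in energy? The reaction energy in electronic energy between the separate, relaxed molecules of the two sides at ωB97M-V/def2-TZVP//B3LYP-D3(BJ)/def2-SVP in the gas phase on the E-alkene path, 1.9 kcal/mol, and that on the Z-alkene path, 1.9 kcal/mol, are about the same.

One more item for later reference, the barriers at the geometry's own level: the barrier in electronic energy above the reactant at its lowest located minimum at B3LYP-D3(BJ)/def2-SVP in the gas phase on the E-alkene path, 22.2 kcal/mol, is lower than that on the Z-alkene path, 32.6 kcal/mol.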